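Student: When the amide `CC(N)=O` adds across the double bond of `N/C=C\N`, which bond changes at which point of the path, and how high is the climb?

Tutor: Let us begin with what the drawings show. In `C[C:6](=O)[NH2:8]` the carbon C6 carries a methyl group, a doubly bonded oxygen and the amino nitrogen N8. In `N/[CH:5]=[CH:3]\N` the two alkene carbons C5 and C3 each carry one hydrogen and one amino group. The product is `C[C:6](=O)[CH:5](N)[CH:3](N)[NH2:8]`. There C6 is bonded to C5, and N8 sits on C3 next to the amino group that was already there. Two bonds form, C6-C5 and N8-C3, and one bond breaks, C6-N8. The bond C3-C5 drops to a single bond. The four reacting atoms C6, C5, C3 and N8 make up a ring of four atoms at the transition state.

A forecaster who saw only these structures reasoned as follows. The forecaster thought that the amino groups would make C5 nucleophilic, and that C6 as a carbonyl carbon could accept its attack. It therefore expected C6-C5 to change before C6-N8. The forecaster argued that N8 would not leave until C6 had become tetrahedral, and that N8 would only then swing over to C3. From this it expected a path in two stages, carbon-carbon bond formation and then transfer of the amino group. The forecaster judged the step to be uphill overall, so the transition state should be late. The forecaster assumed that the four-centre arrangement would cost energy, and it expected the push and pull of the substituents to relieve part of that cost.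

Now we walk along the computed path. Two conventions come first: charges are IAO charges and bond orders are Wiberg bond orders in the IAO basis, and energies are given in electronic energy at B3LYP-D3(BJ)/def2-SVP in the gas phase, unless something else is named, and a barrier is counted from the complex of the two partners.

Look at the three bonds of the ring at a point on the way up: 24% into the stretch of the path in which the bonds change, the electronic energy at B3LYP-D3(BJ)/def2-SVP in the gas phase stands at 39.1 kcal/mol above the complex of the two partners; C6-C5 is 2.06 Å long (bond order 0.30), N8-C3 is 2.44 Å long (0.04), C6-N8 is 1.48 Å long (0.94).

Where does the top of the path lie? In the calculation the transition state lies at 48% of the stretch of the path in which the bonds change. On its position, the blind forecast that the transition state would be late does not hold: judged by how far the bond changes have come, the transition state is central.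

The height of the top is a 50.9 kcal/mol barrier in electronic energy above the complex of the two partners at B3LYP-D3(BJ)/def2-SVP in the gas phase. Single-point energies on the same geometries give a 51.4 kcal/mol barrier in electronic energy above the complex of the two partners at ωB97M-V/def2-TZVP//B3LYP-D3(BJ)/def2-SVP in the gas phase. As for the height, the blind forecast of 42.0 kcal/mol for the barrier in electronic energy above the complex of the two partners at B3LYP-D3(BJ)/def2-SVP in the gas phase was 8.9 kcal/mol too low.

Next comes the sequence of the bond changes. The blind forecast that C6-C5 would change before C6-N8 along the path holds: along the path C6-C5 changes before C6-N8. For the two bonds at nitrogen, along the path N8-C3 and C6-N8 change together.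

And the shape of the path as a whole? The blind forecast that the path would run in two stages does not hold: the path runs in one stage.

Finally, look at the same three bonds at the product end, where N8 has arrived at C3: 100% into the stretch of the path in which the bonds change, the electronic energy at B3LYP-D3(BJ)/def2-SVP in the gas phase stands at 17.4 kcal/mol above the complex of the two partners; C6-C5 is 1.54 Å long (bond order 0.93), N8-C3 is 1.49 Å long (0.95), C6-N8 is 2.32 Å long (0.09).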